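`FC(F)(F)[C:1]#[N+:5][O-:7].c1coc([C:4]#[N:2])n1>>FC(F)(F)[c:1]1[n:5][o:7][c:4](-c2ncco2)[n:2]1`

`C=C[C:1]#[N+:5][O-:7].c1coc([C:4]#[N:2])n1>>C=C[c:1]1[n:5][o:7][c:4](-c2ncco2)[n:2]1`

One class holds both reactions shown: taken from left to right as drawn, either one is a 1,3-dipolar cycloaddition of a nitrile oxide to a cyano group.

The one change between the two structures is the group on C1: a trifluoromethyl group in the trifluoromethyl member, a vinyl group in the vinyl member. On the left-hand side of each reaction stand two separate molecules. One is the nitrile oxide, with C1 triple-bonded to N5, N5 bonded to O7, a formal plus charge on N5 and a formal minus charge on O7. The other is the same in both members: a five-membered ring of three carbons, one oxygen and one nitrogen that carries a cyano group, with C4 triple-bonded to N2. On the right-hand side stands one molecule. Two bonds are new there, C1-N2 and O7-C4, and they close a new five-membered ring that runs C1, N5, O7, C4, N2 and back to C1. The formal charges are gone, and so are the triple bonds: C1-N5 and N2-C4 are now ring bonds. The ring that bore the cyano group is now a substituent on C4. The changed group sits directly on C1, an atom whose bonds change, on the left-hand side and on the right-hand side alike.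

Either member's reaction energy is a difference between the separate, relaxed molecules of the two sides: right-hand side less left-hand side; two reaction energies within 1.0 kcal/mol of each other are too close to call; otherwise the more negative one is named as the lower; neither the kind of energy nor the level changes: each number is an electronic reaction energy at B3LYP-D3(BJ)/def2-SVP; the same structures, those optimised in the gas phase, are used in both media.

The trifluoromethyl member's reaction energy in the gas phase amounts to -59.6 kcal/mol, the vinyl member's to -57.2 kcal/mol; the two differ by 2.4 kcal/mol, with the trifluoromethyl member the lower.

For the reaction energy in a conductor-like polarizable continuum model of acetonitrile the calculation returns -58.5 kcal/mol for the trifluoromethyl member and -55.1 kcal/mol for the vinyl member; the trifluoromethyl member's reaction energy is the lower of the two, by 3.4 kcal/mol.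

The vinyl member's reaction energy less the trifluoromethyl member's equals the energy of an exchange on paper, in which the vinyl member's reaction runs forwards and the trifluoromethyl member's backwards.

On going from the gas phase to the conductor-like model of acetonitrile the reaction energy of the trifluoromethyl member shifts by +1.1 kcal/mol, the one of the vinyl member by +2.1 kcal/mol: the difference goes from +2.4 kcal/mol to +3.4 kcal/mol, a change of 1.0 kcal/mol.

In this class, where 60 pairs of 45 reactions are counted, the median shift of a reaction energy is 3.8 kcal/mol in size, the median change of a difference 0.8 kcal/mol; eight in ten differences change by 1.1 kcal/mol or less; 39 pairs can be ranked in the gas phase, and in the conductor-like model of acetonitrile the ranking is unchanged in 35, reversed in none and lost, as too close, in 4; this pair was itself counted.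

For one more pair from the class, carry the difference in the gas phase over unchanged; eight times out of ten the difference in the conductor-like model of acetonitrile lies within 1.1 kcal/mol of that; in 35 of the 39 ranked pairs the lower member stays the same; one reaction energy alone shifts by 3.8 kcal/mol in the median, at least double the 0.8 kcal/mol of a difference; the counts compare one setting with the other and give no verdict on the continuum model.

This pair's own difference changes by 1.0 kcal/mol between the two settings, within the rule's 1.1 kcal/mol; the ranking is the same both times: the trifluoromethyl member lies lower in the gas phase and in the conductor-like model of acetonitrile.

How often such an estimate holds was counted on some computed cases of the class; for further cases it may hold less often.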